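`CC(=O)N(C)[CH:7]=[CH2:2].C[C:4](=[O:3])[O:6][OH:8]>>CC(=O)N(C)[C@@H:7]1[CH2:2][O:8]1.C[C:4]([OH:3])=[O:6]`

`CC(=O)N(C)[CH:7]=[CH2:2].FC(F)(F)[C:4](=[O:3])[O:6][OH:8]>>CC(=O)N(C)[C@@H:7]1[CH2:2][O:8]1.FC(F)(F)[C:4]([OH:3])=[O:6]`

Read from left to right, both reactions drawn here are of one class: each is an epoxidation of an alkene by a peracid (the Prilezhaev reaction).

The methyl member and the trifluoromethyl member share one alkene: an acetamide whose nitrogen carries a methyl group and a vinyl group, with C7 as the vinyl carbon bonded to nitrogen and C2 as the terminal methylene carbon. Each peracid contains the same reacting chain: the carbonyl carbon C4 is double-bonded to O3 and singly bonded to O6, O6 is bonded to O8, and O8 carries H8. In both reactions, C2-O8 and C7-O8 form and C2-C7 drops to a single bond, so a three-membered ring of C2, C7 and O8 closes. O8-O6 breaks and O8-H8 breaks. H8 passes to O3, where H8-O3 forms; C4-O3 drops to a single bond and O6-C4 rises to a double bond. The one group that is changed stands on C4: a methyl group in the methyl member, a trifluoromethyl group in the trifluoromethyl member. C4 keeps both oxygen neighbours, and the order of its bonds to them changes; C4 lies two bonds from O8. None of the bonds that form or break lies within the group. Both members give the same epoxide, with the acetamide nitrogen on ring carbon C7. The second product is acetic acid in the methyl member and trifluoroacetic acid in the trifluoromethyl member, with the former H8 on O3 and O6 as the carbonyl oxygen.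

Each structure is optimised at B3LYP-D3(BJ)/def2-SVP, and the harmonic frequencies are computed on it at the same level; which barrier is the lower is said only for gaps over 1.0 kcal/mol; both members' barriers are counted from the separated molecules; the level B3LYP-D3(BJ)/def2-SVP and the gas phase hold for every barrier here; 298.15 K and 1 atm, ideal gas, are the conditions of the free energies; from two separated molecules a barrier in free energy also counts the free motion that is lost when the two move as one at the saddle point, which the electronic energy leaves out. The methyl member's barrier stands at 7.8 kcal/mol and the trifluoromethyl member's at 3.2 kcal/mol in electronic energy; between the two lies a gap of 4.6 kcal/mol, the trifluoromethyl member being the lower. The methyl member comes to a barrier of 19.6 kcal/mol in free energy, the trifluoromethyl member to one of 13.1 kcal/mol, a gap of 6.5 kcal/mol with the trifluoromethyl member as the lower. Going from electronic energy to free energy, the barrier of the methyl member moves by +11.8 kcal/mol, that of the trifluoromethyl member by +9.9 kcal/mol; with its sign, as the trifluoromethyl member's barrier less the methyl member's, the gap reads -4.6 kcal/mol and then -6.5 kcal/mol: a move of 1.9 kcal/mol. For the 551 pairs counted in this class, which 404 reactions make up, the sizes of the moves have these medians: 10.9 kcal/mol for a barrier, 0.3 kcal/mol for a gap; for eight of ten gaps the move is 0.8 kcal/mol or less; the order that is called in electronic energy, in 390 pairs, stands in free energy in 361, is turned round in none and is too close to call in 29; this pair is among those counted. Turning to a further pair of the class, what the gap is in electronic energy serves as the estimate in free energy, and 0.8 kcal/mol is what eight of ten keep within; a barrier by itself moves by 10.9 kcal/mol in the median, at least twice as far as a gap (0.3 kcal/mol); these numbers are on the change of the kind of energy alone, not on how true the harmonic treatment is. With 1.9 kcal/mol, the move of this pair's gap lies beyond the 0.8 kcal/mol that eight of ten keep; and the order stands: the lower barrier is the trifluoromethyl member's in electronic energy and in free energy.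

How often such an estimate holds was counted on some computed cases of the class; for further cases it may hold less often.

B3LYP-D3(BJ)/def2-SVP puts the electronic barriers too low. On the same geometries ωB97M-V/def2-TZVP gives electronic barriers of 20.6 kcal/mol for the methyl member and 14.0 kcal/mol for the trifluoromethyl member, though it may overshoot there.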